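Which bonds change in `COC[S@:3](=O)[O:6][CH2:2][CH:5]=[CH2:8]>>COC[S@@:3](=O)([CH2:8][CH:5]=[CH2:2])=[O:6]`, and how is the barrier of this step corrected, with what margin for a further step of its class?

At the saddle point the reacting atoms S3, O6, C2, C5 and C8 form a ring of five atoms. The step drawn here, read from left to right, is a [2,3] rearrangement of an allyl sulfinate to an allyl sulfone.

In the reactant, S3 bears a methoxymethyl group, a doubly bonded oxygen and the single-bonded O6. O6 carries the allyl chain through the methylene carbon C2; C5 bears one hydrogen and is double-bonded to the terminal methylene C8. The C2-O6 bond breaks and the new bond C8-S3 forms. C5-C2 rises to a double bond, C8-C5 drops to a single bond and O6-S3 rises to a double bond. In the product, S3 bears two doubly bonded oxygens and the methylene C8, and C2 is the terminal methylene.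

The two barriers are taken from the reactant at its lowest located minimum; one level serves throughout, B3LYP-D3(BJ)/def2-SVP in the gas phase, for geometries and harmonic frequencies too; in this class one molecule passes through the saddle point. Vibrations keep half a quantum each even at absolute zero: the zero-point energy; its change on the way to the saddle point goes into the barrier. This step's barrier is 33.7 kcal/mol in electronic energy and 32.4 kcal/mol with zero-point energy: a correction of -1.3 kcal/mol. -1.1 kcal/mol is the median correction over 48 of the class's steps, and -1.4 kcal/mol to -0.9 kcal/mol holds four in five of them; the step told here lies inside that range. The rule to carry over: electronic barrier less 1.1 kcal/mol gives the barrier with zero-point energy, within 0.3 kcal/mol for at least four in five counted steps. 33.7 kcal/mol less 1.1 kcal/mol leaves 32.6 kcal/mol; computed: 32.4 kcal/mol; the gap, 0.2 kcal/mol, lies inside the margin.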